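The bonds that have to be made and broken are read from the labelled reaction `CC[C@@H:3](CC(=O)OC)[C:6](=O)[N:7]=[N+:1]=[N-:2]>>CC[C@@H:3](CC(=O)OC)[N:7]=[C:6]=O.[N:1]#[N:2]`. As drawn, from left to right, this step is a Curtius rearrangement. The reactant `CC[C@@H:3](CC(=O)OC)[C:6](=O)[N:7]=[N+:1]=[N-:2]` is an acyl azide, and its reacting atoms form an open chain: C3 is joined to the carbonyl carbon C6, C6 to N7, N7 to N1, and N1 to the terminal nitrogen N2. N7-N1 and N1-N2 are both drawn as double bonds, with a formal positive charge on N1 and a formal negative charge on N2. C6 carries a doubly bonded oxygen atom, and C6-N7 is drawn as a single bond. C3 is a stereocentre. Beyond C6, it bears a hydrogen atom, an ethyl group and a methylene group that leads on to a methyl ester. The ester group stands outside the bonds that change.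

One bond forms, the new bond C3-N7. Two bonds break, C3-C6 and N7-N1. Two others change their order as drawn: C6-N7 rises to a double bond, and N1-N2 rises to a triple bond. The products are the isocyanate `CC[C@@H:3](CC(=O)OC)[N:7]=[C:6]=O` and dinitrogen `[N:1]#[N:2]`. In the isocyanate, C3 bears N7 in the position that C6 held, with the same drawn arrangement of its three other substituents, and C6 now carries two double bonds, one to N7 and one to oxygen. The formal charges on N1 and N2 are gone in the products.

Barriers from the reactant at its lowest located minimum, in electronic energy, in the gas phase, on geometries optimised at B3LYP-D3(BJ)/def2-SVP. This step's barrier reads 30.5 kcal/mol at M06-2X/def2-TZVP and 26.8 kcal/mol at ωB97M-V/def2-TZVP, a move by -3.7 kcal/mol. The 203 steps of its class computed alike show -3.8 kcal/mol in the median for that change, eight of ten between -4.3 kcal/mol and -3.4 kcal/mol: this step lies inside that span. Add the class's median to a barrier at M06-2X/def2-TZVP: in eight of ten or more of these steps the sum lay within 0.5 kcal/mol of the barrier at ωB97M-V/def2-TZVP; on a next step of the class allow for as much. For this step too the sum came within the allowance: 26.7 kcal/mol, 0.1 kcal/mol from its barrier at ωB97M-V/def2-TZVP.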